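Let us put the one starting structure on the board, `C=COCC(=C)CO`, and label the atoms that take part: `OC[C:2]([CH2:9][O:1][CH:6]=[CH2:4])=[CH2:7]`. Reading along the chain, C4 is the terminal carbon of a vinyl group, C6 is its neighbour, O1 joins C6 to the methylene carbon C9, and C9 is bonded to C2. C2 also carries a terminal methylene, C7, and a hydroxymethyl group. That group stays on C2 throughout, with none of its bonds changing as drawn.

Both paths we want to compare leave from this structure and arrive at the same product, `[CH2:9]=[C:2](CO)[CH2:7][CH2:4][CH:6]=[O:1]`. Read the product closely: C6 and O1 are now an aldehyde, C9 is the new terminal methylene on C2, and C7 is a chain carbon bonded to C4. The whole change, with its labels, is `OC[C:2]([CH2:9][O:1][CH:6]=[CH2:4])=[CH2:7]>>OC[C:2](=[CH2:9])[CH2:7][CH2:4][CH:6]=[O:1]`.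

So no bond separates the two paths. On each of them, C4-C7 forms and O1-C9 breaks. In the same step, C6-O1 rises to a double bond, C9-C2 rises to a double bond, C4-C6 drops to a single bond and C2-C7 drops to a single bond. What separates them is a name. Walk around the reacting atoms: O1 to C6, C6 to C4, across to C7, on to C2, on to C9, and back to O1. At the transition state these form a ring of six atoms, and the calculation has one path through a chair and one through a boat.

That leaves us some open questions. How long are C4-C7 and O1-C9 at each saddle point, and which of the two has come further? How high is each barrier? Does the shape touch the energy of the overall change at all?

One convention goes in the corner of the board before we judge any bond: the bond orders are of Wiberg's kind, in the IAO basis and the charges are IAO charges, at B3LYP-D3(BJ)/def2-SVP.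

Take the chair path, and look at the two bonds being made and unmade. The optimised saddle point shows C4-C7 at 2.40 Å and O1-C9 at 1.94 Å at the chair transition state. As for their progress, O1-C9 is further along than C4-C7 at the chair transition state.

Now we redraw the same six atoms as a boat. Here the calculation has C4-C7 at 2.45 Å and O1-C9 at 1.99 Å at the boat transition state. As for progress on this path, at the boat transition state, O1-C9 is further along than C4-C7.

Now we need heights, and a convention for them too: the level is ωB97M-V/def2-TZVP//B3LYP-D3(BJ)/def2-SVP in the gas phase and the energies are given in electronic energy, unless something else is named; a barrier is counted from the reactant at its lowest located minimum. Setting the two saddle points side by side, going from the boat path to the chair path lowers the barrier in electronic energy above the reactant at its lowest located minimum at ωB97M-V/def2-TZVP//B3LYP-D3(BJ)/def2-SVP in the gas phase by 5.3 kcal/mol, from 36.8 kcal/mol to 31.5 kcal/mol. The chair path is favoured over the boat path, of the paths computed.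

What tells the two saddle points apart? We begin with the forming bond, where C4-C7 at the chair transition state, 2.40 Å, is shorter than that bond at the boat transition state, 2.45 Å. Now the breaking bond: O1-C9 at the chair transition state, 1.94 Å, is shorter than that bond at the boat transition state, 1.99 Å. And where along its path does each saddle point stand? The transition state is central in both paths.

The charges come next. The two paths are about the same in the charge on O1, the charge on C9 and the charge on C7, all at the transition state. The vinyl group shows a charge of -0.32 e on C4 at the chair transition state, beside a charge of -0.34 e on C4 at the boat transition state.

What of the overall change, from reactant to product? The reaction energy in electronic energy between the separate, relaxed molecules of the two sides at ωB97M-V/def2-TZVP//B3LYP-D3(BJ)/def2-SVP in the gas phase on the boat path, -19.1 kcal/mol, and that on the chair path, -19.1 kcal/mol, are about the same.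

One more pair of barriers comes from the calculation behind the geometries: the barrier in electronic energy above the reactant at its lowest located minimum at B3LYP-D3(BJ)/def2-SVP in the gas phase on the boat path, 30.5 kcal/mol, is higher than that on the chair path, 24.9 kcal/mol.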